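`COC(=O)[C:9](C(C)=O)=[N+:7]=[N-:1].C/[CH:5]=[CH:2]\CC#N`

Trust nothing that the drawing cannot show, and start with the drawing. The diazo carbon C9 carries two groups besides its link to nitrogen: a methyl ester group and an acetyl group. C9 is joined to N7, and N7 to the terminal N1. N7 bears the formal positive charge and N1 the formal negative charge. In the alkene, a carbon-carbon double bond joins C5 and C2. C5 bears a methyl group and C2 a cyanomethyl group, and each of the two carbons also bears one hydrogen. The whole reaction, as drawn, is `COC(=O)[C:9](C(C)=O)=[N+:7]=[N-:1].C/[CH:5]=[CH:2]\CC#N>>COC(=O)[C@:9]1(C(C)=O)[N:7]=[N:1][C@H:2](CC#N)[C@@H:5]1C`.

The step drawn here, read from left to right, is a 1,3-dipolar cycloaddition of a diazo compound to an alkene.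

Compare the two sides atom by atom. C9-C5 is a new bond and N1-C2 is a new bond, so two bonds form. C9-N7 drops to a single bond, and C5-C2 drops to a single bond. The product holds a five-membered ring of C9, N7, N1, C2 and C5. C9 still carries the ester group and the acetyl group, C5 its methyl group and C2 its cyanomethyl group. Three ring carbons, C9, C2 and C5, are drawn as stereocentres.

All of that is bookkeeping. What the drawing leaves open needs numbers, and numbers need their terms. The level is B3LYP-D3(BJ)/def2-SVP in the gas phase, the energies are given in electronic energy and a barrier is counted from the complex of the two partners, unless something else is named. Bond orders are Wiberg bond orders in the IAO basis.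

Take C9 and C5, then N1 and C2: what separates each pair near the start of the stretch in which the bonds change? The point at 3% of the stretch of the path in which the bonds change has an electronic energy at B3LYP-D3(BJ)/def2-SVP in the gas phase of 11.7 kcal/mol above the complex of the two partners, with 2.68 Å for C9-C5 (bond order 0.05), 2.49 Å for N1-C2 (0.06).

Where, on that stretch, does the transition state lie? 47% of the stretch of the path in which the bonds change lies before the transition state. And judged by the bond orders of the two forming bonds, is it early, central or late? The two forming bonds have made 42% of their change in bond order at the transition state, on average: by that measure (under 40% early, over 60% late) it is central; where it lies on the way, in per cent of the stretch, is another measure.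

How high is it? The calculation finds a barrier of 25.5 kcal/mol at B3LYP-D3(BJ)/def2-SVP in the gas phase, in electronic energy, above the complex of the two partners. Beside that figure stands a barrier of 29.1 kcal/mol at ωB97M-V/def2-TZVP//B3LYP-D3(BJ)/def2-SVP in the gas phase, in electronic energy, above the complex of the two partners. Along the path the bonds change in one stage.

What remains of the distances at C9-C5 and N1-C2 near the close of the stretch? The point at 97% of the stretch of the path in which the bonds change has an electronic energy at B3LYP-D3(BJ)/def2-SVP in the gas phase of 1.1 kcal/mol below the complex of the two partners, with 1.69 Å for C9-C5 (bond order 0.88), 1.55 Å for N1-C2 (0.94). The path goes on beyond the point at 97% of that stretch: the energy there is still 9.8 kcal/mol above the minimum at the product end of the path. The calculation returns a -10.9 kcal/mol reaction energy at B3LYP-D3(BJ)/def2-SVP in the gas phase, in electronic energy, between the minima at the two ends of the path.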